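Start with what sits on the reacting atoms, since that is what I look at when I am handed a drawing. One molecule is `[CH:3]#[N+:2][CH2-:5]`, a chain of three heavy atoms. C3 carries a single hydrogen and is triple-bonded to N2. N2 carries the formal plus charge and has no hydrogen on it. C5 is a methylene end that carries the formal minus charge, and it is bonded to N2. The other molecule is `O=C(C(F)(F)F)[CH:1]=[CH2:9]`, and its double bond is C1-C9. C9 is a bare methylene end with two hydrogens and no group on it. C1 has one hydrogen and carries the carbonyl group, and the carbonyl carbon in turn carries the trifluoromethyl group. So the substituent stands on one alkene carbon, next to the reacting atom C1, and the chain offers two different ends, C3 and C5.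

The step as drawn is `[CH:3]#[N+:2][CH2-:5].O=C(C(F)(F)F)[CH:1]=[CH2:9]>>O=C(C(F)(F)F)[C@@H:1]1[CH:3]=[N:2][CH2:5][CH2:9]1`. Two bonds form, C3-C1 and C5-C9, and C1-C9 drops to a single bond. The drawn product holds a five-membered ring with a carbon-nitrogen double bond in it, and the carbonyl group stays on a ring carbon. As drawn, from left to right, this step is a 1,3-dipolar cycloaddition of a nitrile ylide to an alkene.

Now to the calculated path: here the level is B3LYP-D3(BJ)/def2-SVP in the gas phase, energies are told in electronic energy and a barrier is measured from the complex of the two partners, save where something else is named. For the bonds, the charges are IAO charges and the bond orders are of Wiberg's kind, in the IAO basis.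

The atoms to watch are C3 facing C1 and C5 facing C9. In the calculation, once 3% of the stretch of the path in which the bonds change lies behind, the electronic energy at B3LYP-D3(BJ)/def2-SVP in the gas phase has come to 1.2 kcal/mol above the complex of the two partners; C3-C1 measures 2.78 Å (bond order 0.05), C5-C9 measures 2.71 Å (0.11).

Where does the transition state lie? 25% of the stretch of the path in which the bonds change lies before the transition state. And how far have the bonds come there? Judged by how far the bond changes have come at the transition state, 19% on average (under 40% early, over 60% late), the transition state is early; the per cent of the stretch says where it lies on the way, which is another measure. The computed transition state has the s-cis shape: the carbonyl group on C1 has its oxygen on the same side of its bond to C1 as the double bond C1-C9.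

How high is the climb to it? The calculation gives a barrier that comes to 2.7 kcal/mol above the complex of the two partners, in electronic energy at B3LYP-D3(BJ)/def2-SVP in the gas phase. Beside it stands a barrier that comes to 4.1 kcal/mol above the complex of the two partners, in electronic energy at ωB97M-V/def2-TZVP//B3LYP-D3(BJ)/def2-SVP in the gas phase.

Do C5-C9 and C3-C1 change together or one after the other? Along the path C5-C9 changes before C3-C1. Bond by bond, C5-C9 reaches half of its change at 40% of the stretch of the path in which the bonds change, and C3-C1 reaches half of its change at 63% of that stretch. The path runs in one stage.

Look at C3-C1 and C5-C9 once more. On the computed path, once 99% of the stretch of the path in which the bonds change lies behind, the electronic energy at B3LYP-D3(BJ)/def2-SVP in the gas phase has come to 52.7 kcal/mol below the complex of the two partners; C3-C1 measures 1.67 Å (bond order 0.87), C5-C9 measures 1.56 Å (0.98).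

At 99% of that stretch the path is not yet at its end: the energy there lies 7.5 kcal/mol above the minimum at the product end of the path. The whole step has a -60.2 kcal/mol reaction energy between the minima at the two ends of the path, in electronic energy at B3LYP-D3(BJ)/def2-SVP in the gas phase. For steps of this kind the more reliable ωB97M-V/def2-TZVP puts the reaction energy about 8 kcal/mol lower than B3LYP-D3(BJ)/def2-SVP does, which would make it about -68 kcal/mol for this step.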